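`C[c:2]1[cH:3][cH:1]c(=O)o[cH:5]1.FC(F)[C:4]#[CH:6]>>C[C:2]1=[CH:3][C@H:1]2C(=O)O[C@@H:5]1[CH:6]=[C:4]2C(F)F`

`C[c:2]1[cH:3][cH:1]c(=O)o[cH:5]1.FC(F)(F)[C:4]#[CH:6]>>C[C:2]1=[CH:3][C@@H:1]2C(=O)O[C@H:5]1[CH:6]=[C:4]2C(F)(F)F`

One class holds both reactions shown: taken from left to right as drawn, either one is a Diels-Alder reaction of a 2-pyrone with an alkyne.

The difluoromethyl member and the trifluoromethyl member start from the same pyrone, a six-membered ring of C1, C3, C2, C5, the ring oxygen and the carbonyl carbon, with a methyl group on C2. Beside it on the left-hand side stands a terminal alkyne, with its triple bond between C4 and C6 and a hydrogen on C6. The right-hand side of each reaction is a single bridged lactone: C1 and C5 are joined by three two-atom bridges, namely C3 and C2, the carbonyl carbon and the ring oxygen, and C4 and C6. Two new bonds form, C1-C4 and C5-C6, and none is gone. With the pyrone drawn with double bonds at C1-C3 and C2-C5, C1-C3 drops to a single bond, C2-C5 drops to a single bond, and C3-C2 rises to a double bond. C4-C6 is a triple bond on the left and a double bond on the right. The one group changed is the group on C4: difluoromethyl in one member, trifluoromethyl in the other. On both sides it sits directly on C4, an atom whose bonds change: on the alkyne carbon at the left, and on the bridge double bond at the right.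

Either member's reaction energy is a difference between the separate, relaxed molecules of the two sides: right-hand side less left-hand side; in the solvent model no structure is relaxed again: reactants and products stand as optimised in the gas phase; the four reaction energies are electronic energies, computed at B3LYP-D3(BJ)/def2-SVP; which member has the lower, that is the more negative, reaction energy is said only for differences above 1.0 kcal/mol.

In the gas phase the difluoromethyl member shows a reaction energy of -44.3 kcal/mol, the trifluoromethyl member one of -45.9 kcal/mol; the difference comes to 1.6 kcal/mol, and the lower value belongs to the trifluoromethyl member.

The difluoromethyl member's reaction energy in a conductor-like polarizable continuum model of acetonitrile amounts to -42.3 kcal/mol, the trifluoromethyl member's to -44.6 kcal/mol: the trifluoromethyl member is lower in reaction energy by 2.3 kcal/mol.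

The difference, the trifluoromethyl member's reaction energy less the difluoromethyl member's, is itself a reaction energy: that of a formal exchange, the trifluoromethyl member's reaction run forwards and the difluoromethyl member's run backwards.

As the medium changes, the difluoromethyl member's reaction energy shifts by +2.0 kcal/mol, the trifluoromethyl member's by +1.3 kcal/mol; the difference between the two changes by 0.7 kcal/mol, from -1.6 kcal/mol to -2.3 kcal/mol.

From 315 reactions of this class 533 pairs were formed and counted: the median sizes are 2.0 kcal/mol for the shift of a reaction energy and 0.5 kcal/mol for the change of a difference; in eight pairs out of ten the change stays at 0.9 kcal/mol or less; 414 pairs can be ranked in the gas phase, and in the conductor-like model of acetonitrile the ranking is unchanged in 383, reversed in none and lost, as too close, in 31; this pair is part of that count.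

If the pair is a new one of this class, take the difference as it stands in the gas phase and use that value in the conductor-like model of acetonitrile: eight pairs out of ten stay within 0.9 kcal/mol; the ranking is kept in 383 of 414 ranked pairs; the 0.5 kcal/mol of a difference compares with 2.0 kcal/mol for a reaction energy on its own: at least double; what is measured is the change of medium, not the error of the continuum model.

Carried over unchanged, this pair's difference would be off by 0.7 kcal/mol, within the 0.9 kcal/mol allowed; the trifluoromethyl member stays the lower member, in the gas phase and in the conductor-like model of acetonitrile.

How often such an estimate holds was counted on some computed cases of the class; for further cases it may hold less often.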